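How far along its path does the saddle point of this step lie, and where does that stand among steps of its kind?

Let us begin at the reactant end of the path, before any bond has started to change, and write the step out: `C[C:4](=[O:7])[C@@H:9](c1cccnc1)[SiH3:3]>>C/[C:4]([O:7][SiH3:3])=[CH:9]/c1cccnc1`. As drawn, from left to right, this step is a 1,3-shift of a silyl group from carbon to oxygen.

Take the reactant, `C[C:4](=[O:7])[C@H:9]([SiH3:3])c1cccnc1`, atom by atom. It is a ketone. C4 is the carbonyl carbon: it carries a methyl group, a double bond to O7 and a single bond to C9. O7 has C4 as its only neighbour. C9 is the carbon next to the carbonyl, and four different groups sit on it: C4, one hydrogen, the silyl group through Si3, and a pyridine ring. C9 is therefore a stereocentre, drawn with a definite configuration. The silyl group is a silicon atom with three hydrogens, and Si3 has C9 as its one further neighbour. The pyridine is a six-membered ring with one nitrogen atom in it. Its link to C9 runs through a ring carbon, with one further ring carbon between that atom and the nitrogen.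

Now read along the chain of reacting atoms: Si3 on C9, C9 on C4, C4 on O7. Si3 and O7 stand at the two ends of that chain and share no bond in the reactant. As drawn, one bond forms and one breaks. Si3-O7 forms. Si3-C9 breaks. The two bonds between them change their order: C9-C4 rises to a double bond, and C4-O7 drops to a single bond. These two join the same atoms at both ends of the path.

That brings us to the product, `C/[C:4](=[CH:9]/c1cccnc1)[O:7][SiH3:3]`, a silyl enol ether. O7 now links C4 and Si3. C4 carries the methyl group, O7 and the double bond to C9. C9 keeps its hydrogen and its pyridine ring, and with three neighbours it is a stereocentre no longer. The silyl group keeps its three hydrogens, and the pyridine ring is drawn alike on both sides of the step.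

Counted from the minimum at the reactant end of the path, the energies are electronic, at B3LYP-D3(BJ)/def2-SVP in the gas phase; how far a bond has come is measured by the share made of its change in Wiberg bond order from end to end of the path. 31.3 kcal/mol is the barrier, -9.2 kcal/mol the reaction energy. At the saddle point Si3-O7 measures 1.94 Å (bond order 0.43) and Si3-C9 measures 2.30 Å (bond order 0.37). There the two forming and breaking bonds have come 56% of their way on the mean; in its class, 171 steps computed alike, the median is 54% and eight of ten lie between 52% and 55%: this step lies at the upper edge of that span, within a point of its end. Up to a reaction energy of -7.8 kcal/mol, their median, these steps make up the more downhill half, with saddle points at a median of 53%; the other half at 55%: in this class the bonds have come less far at the saddle points of the more downhill steps; this step is of the more downhill half. From class to class: of the 167 classes computed alike, the third whose median reaction energies are the most downhill (-107.9 kcal/mol to -35.0 kcal/mol) has its classes' saddle points at a median of 26%, the middle third 39%, the third at the uphill end (-7.8 kcal/mol to +38.4 kcal/mol) 51%; this step's class, at -7.8 kcal/mol, is of the last third; for related steps textbooks know this direction, the more downhill the earlier the saddle point, as the Hammond postulate. On a next step of this step's class allow for 2 points to either side of the class's median: eight of ten or more of its steps lie within that; less far the more downhill that next step is.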